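Take the step as drawn and look at what sits around the reacting atoms: `O=C(Nc1ccc(c(c1)C(F)(F)F)C#N)[C@:4](Cc1cccs1)([O:8][C:7](=[O:1])C)[CH2:9]S(=O)(=O)c1ccc(F)cc1>>C[C:7]([OH:1])=[O:8].O=S(c1ccc(cc1)F)(/[CH:9]=[C:4](\C(=O)Nc1cc(C(F)(F)F)c(C#N)cc1)Cc1sccc1)=O`. C4 carries the acetate through O8, and it also carries a thienylmethyl group and an amide carbonyl. The amide nitrogen bears a benzene ring with a cyano group and a trifluoromethyl group. Next door, C9 carries H9 and a sulfonyl group with a fluorophenyl ring. As drawn, the step is a loss of acetic acid from an acetate.

Which bonds have to change? O1-H9 forms, while O8-C4 and C9-H9 break. C7-O1 turns into a single bond, C7-O8 becomes a double bond, and C4-C9 becomes double.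

What would you expect from these groups? The forecaster reasoned that the departing acetate would leave partial cationic character on C4. The forecaster argued that the amide carbonyl should disfavour that character, which should raise the barrier. The forecaster reasoned that the sulfonyl group should make H9 more acidic and ease its transfer to O1. The forecaster concluded that these effects would largely offset each other. With an acidic H9 and a decent base in O1, the hydrogen should be well into its transfer at the transition state. The forecaster pictured it slightly nearer the oxygen than the carbon.

Now look at the calculated structures. In the reactant you have an O8-C4 separation of 1.43 Å in the path's first minimum and C9-H9 at 1.09 Å in the path's first minimum. In the product you find O1-H9 measuring 0.99 Å in the path's last minimum. And at the transition state? The optimised structure has lengths of 1.12 Å for O1-H9 and 1.80 Å for O8-C4 and 1.52 Å for C9-H9 in the transition structure. On the forming bond, the forecast of 1.24 Å for O1-H9 proved 0.12 Å too long. The guess of 1.38 Å for C9-H9 turned out 0.14 Å too short.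

How far has each bond changed there? The Wiberg bond orders were computed with GFN2-xTB. The two bonds to H9 carry a bond order of 0.56 for O1-H9 in the transition state and a bond order of 0.28 for C9-H9. The C4 bonds show a bond order of 0.47 for O8-C4 and a bond order of 1.28 for C4-C9. Around the acetate carbon C7 you see a bond order of 1.38 for C7-O1 and a bond order of 1.45 for C7-O8.

How high is the barrier? The measure is gas-phase free energy (low modes after Grimme, 1 atm and 298 K), from the minimum on the reactant side. The origin of both energies and geometries is a neural network potential named OrbMol v2. The potential imitates ωB97M-V in def2-TZVPD. A small network taught on like steps at the potential's target DFT level adjusted the electronic energies and left the geometries unchanged. For this step the calculation shows a 36.3 kcal/mol barrier. The blind guess of 39.0 kcal/mol for the barrier ended up 2.7 kcal/mol too high. And where does the step finish? The balance is a -1.0 kcal/mol reaction energy, from one end of the path to the other, the products lying together as one complex. The path was traced from a single starting conformer. Not drawn is a hydrogen bond at the end, from the former H9 to a carbonyl oxygen. The correction enters the electronic energy only, and the thermal terms are the potential's own.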